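Bonds to make and break in `C[CH:9](C)[S:3][S@:5](c1cccc(C(F)(F)F)c1)=[O:1]>>C[C:9](C)=[S:3].FC(F)(F)c1cccc([S:5][OH:1])c1`: H9-O1 forms, while H9-C9 and S3-S5 break.

As drawn, from left to right, this step is a syn elimination of a thiosulfinate over five centres, giving a thiocarbonyl compound and a sulfenic acid.

Left side, one molecule: the thiosulfinate `C[CH:9](C)[S:3][S@@:5](=[O:1])c1cccc(C(F)(F)F)c1`. C9 is the methine carbon of an isopropyl group: it carries two methyl groups and H9, and its fourth bond goes to S3. S3 has two neighbours, C9 and S5, each joined by a single bond. S5 carries three groups: S3, O1 by a drawn double bond, and an aryl ring. It is drawn as a stereocentre with a set configuration. The aryl ring has a trifluoromethyl group meta to S5. O1 has S5 as its one neighbour here.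

Right side, two molecules. One is the thiocarbonyl compound `C[C:9](C)=[S:3]`, built from C9, S3 and the two methyl groups. C9-S3 rises to a double bond. C9 now has three neighbours and S3 has one. The other is the sulfenic acid `[OH:1][S:5]c1cccc(C(F)(F)F)c1`, with the aryl ring on S5. With S3-S5 gone, S3 and S5 stand in separate molecules. S5 now has two neighbours, the ring and O1. H9 passes from C9 to O1, which becomes a hydroxyl oxygen bonded to S5 and the former H9. The sulfur-oxygen bond is drawn double on the left and single on the right. The stereo mark on S5 is gone from the drawing. The reacting atoms carry no formal charge on either side.

One set of geometries, optimised at B3LYP-D3(BJ)/def2-SVP, serves both levels; by reaction energy is meant the difference between the separate, relaxed molecules of the two sides; the energies are electronic, in the gas phase. For this step the calculation gives a reaction energy of 13.9 kcal/mol at M06-2X/def2-TZVP and of 16.1 kcal/mol at ωB97M-V/def2-TZVP; that is a shift of +2.2 kcal/mol. In this class, with 96 steps counted, the shift has its median at +1.5 kcal/mol; +0.9 kcal/mol to +2.0 kcal/mol holds eight of ten; not among those counted, this step lies over that span. As to a further step of the class, the estimate of the reaction energy at ωB97M-V/def2-TZVP is the value at M06-2X/def2-TZVP plus 1.5 kcal/mol, give or take 0.6 kcal/mol (how far that span reaches from its median); what the margin covers is the shift's spread among the counted steps, not the error of either level. This step by the rule: 13.9 kcal/mol plus 1.5 kcal/mol comes to 15.4 kcal/mol, where ωB97M-V/def2-TZVP gives 16.1 kcal/mol, 0.7 kcal/mol away, outside the margin; without the median shift the two values lie 2.2 kcal/mol apart.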